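Two molecules are drawn on the left of this reaction. In `C/[N+:4]([CH2-:8])=[CH:9]\C` the nitrogen N4 carries a formal positive charge and a methyl group. It is joined to C8, a bare methylene end with a formal negative charge, and by a double bond to C9, which holds one hydrogen and a methyl group. In `CC[C:3]#[C:7]C` the triple bond C3-C7 has an ethyl group on C3 and a methyl group on C7. C8 and C9 can each meet either alkyne carbon, and the two ways of pairing them make the fork.

Path 1 is `C/[N+:4]([CH2-:8])=[CH:9]\C.CC[C:3]#[C:7]C>>CC[C:3]1=[C:7](C)[C@H:9](C)[N:4](C)[CH2:8]1`: here C9-C7 forms and C8-C3 forms. Path 2 is `C/[N+:4]([CH2-:8])=[CH:9]\C.CC[C:3]#[C:7]C>>CC[C:3]1=[C:7](C)[CH2:8][N:4](C)[C@H:9]1C`: here C9-C3 forms and C8-C7 forms. The products are `CC[C:3]1=[C:7](C)[C@H:9](C)[N:4](C)[CH2:8]1` and `CC[C:3]1=[C:7](C)[CH2:8][N:4](C)[C@H:9]1C`, each a five-membered ring with N4 in it. On both paths C9-N4 drops to a single bond, and the triple bond C3-C7 ends as a double bond. The two products differ in what stands next to C9: the methyl-bearing C7 on path 1, the ethyl-bearing C3 on path 2.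

From the structures alone, the forecaster reasoned that ethyl and methyl would be weak donors of nearly equal strength. It reasoned that frontier-orbital matching would then give almost nothing to choose between the two orientations. The forecaster expected the size of the groups to be what remained. It thought that the methyl-bearing C9 would prefer the carbon with the smaller group. The forecaster reasoned that one extra methylene could rotate away from the forming bond and would count for very little. The forecaster judged that the two barriers would be the same.

Throughout, unless the sentence names something else, read every energy as electronic energy at ωB97M-V/def2-TZVP on geometries from B3LYP-D3(BJ)/def2-SVP in the gas phase and every barrier as measured from the separated molecules. The blind forecast that the two barriers would come out about the same holds: the barrier in electronic energy above the separated molecules at ωB97M-V/def2-TZVP//B3LYP-D3(BJ)/def2-SVP in the gas phase on path 2, 1.2 kcal/mol, and that on path 1, 1.2 kcal/mol, are about the same.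

On both paths the reacting atoms form a ring of five atoms at the transition state. How far have the new bonds come there? For this question and for the charges below, by bond order is meant the Wiberg bond order in the IAO basis, by charge the IAO charge, at B3LYP-D3(BJ)/def2-SVP. C9-C7 has covered 17% of the way to its product bond order at the transition state of path 1, and C8-C3 has covered 19% of the way to its product bond order. At the transition state of path 1, C8-C3 and C9-C7 are about equally far along. Then come the two bonds of the other orientation: C9-C3 has covered 18% of the way to its product bond order at the transition state of path 2, and C8-C7 has covered 19% of the way to its product bond order. C8-C7 and C9-C3 are about equally far along at the transition state of path 2. As for where these saddle points lie, the transition state is early in both paths.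

Now the two barriers can be set side by side: the barrier in electronic energy above the separated molecules at ωB97M-V/def2-TZVP//B3LYP-D3(BJ)/def2-SVP in the gas phase of path 1 and that of path 2 lie 0.0 kcal/mol apart, which counts as about the same. Path 2 and path 1 lie too close to name a winner.

What do the alkyne carbons carry at the saddle points? Path 1 shows C7 with a charge of -0.10 e at the transition state of path 1 and C3 with a charge of -0.09 e. Path 2 shows C3 with a charge of -0.11 e at the transition state of path 2 and C7 with a charge of -0.08 e. For the two ends of `[CH2-:8]/[N+:4](C)=[CH:9]/C`, the two paths are about the same in the charge on C9 and the charge on C8, all at the transition state.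

Another pair of barriers can be placed beside the first: the barrier in electronic energy above the separated molecules at B3LYP-D3(BJ)/def2-SVP in the gas phase on path 2, -1.0 kcal/mol, and that on path 1, -1.0 kcal/mol, are about the same. Across the whole reaction, the reaction energy in electronic energy between the separate, relaxed molecules of the two sides at ωB97M-V/def2-TZVP//B3LYP-D3(BJ)/def2-SVP in the gas phase on path 2, -89.7 kcal/mol, and that on path 1, -89.6 kcal/mol, are about the same.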